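`CO[C@H:8]1[CH:6]=[C:2](C=O)[C:7]1=O>>CO/[CH:8]=[CH:6]\[C:2](C=O)=[C:7]=O`

`CO[C@@H:8]1[CH:6]=[C:2](CC#N)[C:7]1=O>>CO/[CH:8]=[CH:6]\[C:2](CC#N)=[C:7]=O`

As drawn, from left to right, either reaction is an electrocyclic ring opening of a cyclobutenone to a vinylketene.

Same in both: the reactant is a four-membered carbon ring holding a ketone, one ring double bond and a methoxy group. The atom map is shared too, which saves me some writing. In the formyl member and the cyanomethyl member alike, the ring runs C7, C8, C6, C2 and back to C7. C7 is the ketone carbon, C8 carries the methoxy group and one hydrogen, C6 carries one hydrogen, and C2-C6 is the ring double bond. One bond breaks: C7-C8. No new bond forms between separate atoms. C2-C6 drops to a single bond, while C6-C8 and C7-C2 each rise to a double bond.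

The one change is the group on C2: a formyl group in the formyl member, a cyanomethyl group in the cyanomethyl member. Note where it sits: directly on a reacting atom. C2 is bonded to C7, one end of the bond that breaks.

Each product is an open-chain vinylketene. The ketene unit runs from C2 through C7 to its oxygen, the varied group stays on C2, and the methoxy group stays on C8 at the vinyl end.

The numbers compared are electronic energies at B3LYP-D3(BJ)/def2-SVP; no structure is optimised anew in the solvent model: the geometries are the gas-phase ones; a gap is called only where it is larger than 1.0 kcal/mol; the two barriers have one kind of zero: the reactant at its lowest located minimum. In the gas phase one finds a barrier of 28.5 kcal/mol for the formyl member and of 33.0 kcal/mol for the cyanomethyl member; between the two lies a gap of 4.5 kcal/mol, the formyl member being the lower. In a conductor-like polarizable continuum model of toluene the calculation gives 28.6 kcal/mol for the formyl member and 33.5 kcal/mol for the cyanomethyl member, a gap of 4.9 kcal/mol with the formyl member as the lower. The change from the gas phase to the conductor-like model of toluene moves the formyl member's barrier by +0.1 kcal/mol and the cyanomethyl member's by +0.5 kcal/mol; the gap between the two, counted as the cyanomethyl member's barrier less the formyl member's, changes from +4.5 kcal/mol to +4.9 kcal/mol, by 0.4 kcal/mol. Among 350 counted pairs that 307 reactions of the class form, the sizes of the moves have these medians: 0.8 kcal/mol for a barrier, 0.2 kcal/mol for a gap; for eight of ten gaps the move is 0.4 kcal/mol or less; where the gap is called in the gas phase, in 237 pairs, the order holds in the conductor-like model of toluene in 224, turns in none and is too close to call in 13; this pair is one of those counted. Turning to a further pair of the class, the gap in the conductor-like model of toluene is usually found within 0.4 kcal/mol of the gap in the gas phase; against a gap's 0.2 kcal/mol, a barrier's own median move is 0.8 kcal/mol: twice as much or more; the 0.4 kcal/mol comes from the spread of the gaps' moves and holds nothing of the error of the continuum model. This pair's gap moves by 0.4 kcal/mol, within the 0.4 kcal/mol that eight of ten keep; the formyl member has the lower barrier in the gas phase and in the conductor-like model of toluene alike: the order holds.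

How often such an estimate holds was counted on some computed cases of the class; for further cases it may hold less often.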